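One bond has to break in `c1coc([C@H:6]2[N:8]=[CH:3][CH2:7]2)c1>>c1coc(/[CH:6]=[N:8]/[CH:3]=[CH2:7])c1`, and that bond is C7-C6; no bond has to form between atoms that were apart. The reactant is a four-membered ring made of one nitrogen atom and three carbon atoms, with a furan ring attached to it. The ring runs from C6 through N8 and C3 to C7 and back to C6. C6 carries the furan ring and one hydrogen, N8 is double-bonded to C3, and C7 is a methylene group between C3 and C6. The furan ring takes part in none of the bond changes, and its atoms carry no labels. Once C7-C6 is gone, the ring is open and the four labelled atoms form a chain in the sequence C6, N8, C3, C7. The drawn bonds among those four atoms number four in the reactant and three in the product. The others change order as drawn: N8-C6 rises to a double bond, C3-N8 drops to a single bond and C7-C3 rises to a double bond. C6 is drawn as a stereocentre in the reactant and as a member of a double bond in the product, while C7 becomes a methylene end.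

The step drawn here, read from left to right, is a four-electron ring opening of a 1-azetine.

The height of the barrier and the place of the transition state lie beyond what the drawn structures show. Two conventions apply below. Barriers are counted from the minimum at the reactant end of the path; unless something else is named they are given in electronic energy, in the gas phase, at B3LYP-D3(BJ)/def2-SVP. Bond orders are Wiberg bond orders in the IAO basis and charges are IAO charges.

The path is read here through C7-C6, the bond that breaks. At 25% of the stretch of the path in which the bonds change the electronic energy at B3LYP-D3(BJ)/def2-SVP in the gas phase is 21.1 kcal/mol above the minimum at the reactant end of the path, with C7-C6 at 1.95 Å (bond order 0.76).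

Where does the transition state lie? The transition state lies at 40% of the stretch of the path in which the bonds change, and judged by how far the bond changes have come, the transition state is central.

How high does that saddle point stand? The calculation gives a 24.8 kcal/mol barrier in electronic energy above the minimum at the reactant end of the path at B3LYP-D3(BJ)/def2-SVP in the gas phase, alongside a 29.5 kcal/mol barrier in electronic energy above the minimum at the reactant end of the path at ωB97M-V/def2-TZVP//B3LYP-D3(BJ)/def2-SVP in the gas phase.

How does the path run between its two ends? The path runs in one stage.

At what place on the path does C7-C6 reach the middle of its change? C7-C6 reaches half of its change at 44% of the stretch of the path in which the bonds change.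

Then the atoms to look at are again C7 and C6. At 76% of the stretch of the path in which the bonds change the electronic energy at B3LYP-D3(BJ)/def2-SVP in the gas phase is 11.2 kcal/mol above the minimum at the reactant end of the path, with C7-C6 at 2.37 Å (bond order 0.18). At 76% of that stretch the path is not yet at its end: the energy there lies 25.1 kcal/mol above the minimum at the product end of the path. The step comes with a -13.9 kcal/mol reaction energy in electronic energy between the minima at the two ends of the path at B3LYP-D3(BJ)/def2-SVP in the gas phase.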